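What do the structures of this step show, and what do the count of molecules and the step's class tell me about its correction?

Start with the groups at the reacting atoms, as drawn in `COC(=O)[c:3]1nc[cH:9][n:5][n:6]1.CO[C:1]#[CH:4]>>COC(=O)[c:3]1nc[cH:9][cH:4][c:1]1OC.[N:5]#[N:6]`: the ester group sits on C3 of the triazine ring, a hydrogen on C9, the methoxy group on C1 of the alkyne and a hydrogen on C4.

As drawn, from left to right, this step is a Diels-Alder reaction of a triazine or pyridazine with an alkyne in which dinitrogen leaves in the same kinetic step.

From the saddle point the path followed at this level leads down to the aromatic ring and dinitrogen and passes the bicyclic adduct's geometry without stopping at a minimum.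

Take the left side molecule by molecule. One partner is `COC(=O)[c:3]1nc[cH:9][n:5][n:6]1`, the methyl ester of a triazine, a six-membered ring in which N5 and N6 are bonded to each other. The other is methoxyacetylene, `[CH:4]#[C:1]OC`, with C1 and C4 as its two alkyne carbons. The right side also holds two molecules: `COC(=O)[c:3]1nc[cH:9][cH:4][c:1]1OC`, the methyl ester of a methoxypyridine, and dinitrogen, `[N:5]#[N:6]`. Two bonds are new on the product side, C3-C1 and C9-C4. Two bonds of the triazine are gone, C3-N6 and N5-C9. N5 and N6, joined by a ring bond on the left, are the two atoms of the triple bond of dinitrogen on the right. C1-C4, the triple bond of the alkyne, is a ring bond of the pyridine. In that ring, C1 and C4 stand where N6 and N5 stood in the triazine, with the methoxy-bearing C1 bonded to the ester-bearing C3.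

A single level serves throughout, B3LYP-D3(BJ)/def2-SVP in the gas phase, for geometries and harmonic frequencies too; in this class two molecules become two others; both reaction energies are differences between the separate, relaxed molecules of the two sides, product side less reactant side; free energies are for ideal gases at 298.15 K, each species at 1 atm. This step's reaction energy is -108.7 kcal/mol in electronic energy and -104.3 kcal/mol in free energy: a correction of +4.4 kcal/mol. The correction splits into +1.4 kcal/mol from zero-point energy and thermal enthalpy and +3.0 kcal/mol from the entropy term. Over 2,071 computed steps of every class in which two molecules become two others (up to 23 non-hydrogen atoms), +1.9 kcal/mol is the median correction, and from +0.1 kcal/mol to +3.7 kcal/mol lie four in five; for a similar step of a class not counted here: add 1.9 kcal/mol to its electronic reaction energy; margin 1.8 kcal/mol. A step run backwards has the opposite correction, though, so that estimate holds only for steps like those counted. In this class by itself 156 steps are counted: a median correction of +3.9 kcal/mol, with four in five from +2.1 kcal/mol to +4.9 kcal/mol; this step's own correction lies inside that range. For a further step of the class: add 3.9 kcal/mol to its electronic reaction energy to obtain the one in free energy; margin 1.8 kcal/mol, as far as that range reaches from the median; the margins told here describe the correction's spread, not the reaction energy's accuracy. Here the rule by the count of molecules yields -106.8 kcal/mol and the calculation -104.3 kcal/mol: a gap of 2.5 kcal/mol, outside that rule's margin of 1.8 kcal/mol. The class's rule yields -108.7 kcal/mol plus 3.9 kcal/mol, that is -104.8 kcal/mol, and leaves 0.5 kcal/mol to the computed -104.3 kcal/mol: inside the class's margin of 1.8 kcal/mol; the nearer estimate is the class's.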